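Notes to self on one step: `OC(=O)c1c(c2c(nc(nc2)N2CCN(C[C:4]#[CH:6])CC2)n(c1)CC)=O.c1(OC)ccc([N:5]=[N+:2]=[N-:1])cc1>>O=C(c1cn(CC)c2c(c1=O)cnc(n2)N1CCN(C[c:4]2[cH:6][n:5]([n:2][n:1]2)-c2ccc(OC)cc2)CC1)O`

The forecaster's first thought on seeing these structures was that the alkyne should count as unactivated. The forecaster was given the structures, the changing bonds, the method and what was asked, and no number. This is a cycloaddition of an azide to a terminal alkyne that gives the 1,4-triazole.

Read off the drawing: C4 and C6 are the two alkyne carbons. C6 bears the hydrogen and C4 bears the methylene group on the piperazine nitrogen. N5 bears the anisyl ring, N2 is the central azide nitrogen and N1 the terminal one. C6-N5 and C4-N1 are the new bonds. The product holds a five-membered triazole ring.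

The forecaster reasoned that the propargylic methylene group would keep the triple bond apart from the piperazine and the electron-poor heteroaromatic core. It expected the methoxy group on the azide to change the barrier only modestly. The forecaster thought the main cost would be the distortion needed to bend both the azide and the alkyne. It expected that cost to remain despite the strongly exothermic formation of the triazole. It also argued that electronic energies counted from separated molecules should trim the figure, and that dispersion attraction between the large partners should trim it further.

The forecaster inferred an early transition state from the large exothermicity. It pictured the two forming bonds as unequal there. The forecaster reasoned that the unhindered carbon C6 could approach N5 closely, and that N5 would carry considerable density in the high-lying azide orbital. It judged the substituted carbon C4 to be more hindered and less favourably polarised toward N1.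

Now the calculation. Behind the structures and energies stands OrbMol v2, a neural network potential. The potential was fitted to ωB97M-V with def2-TZVPD. A small network taught on similar steps at the potential's target DFT level corrected geometries and energies alike. Numbers mean gas-phase electronic energy, measured from the separate molecules.

For this step the computation returns a barrier of 10.7 kcal/mol. The blind guess of 17.0 kcal/mol for the barrier proved 6.3 kcal/mol too high. The step as a whole carries a reaction energy that comes to -83.6 kcal/mol between the separate, relaxed molecules of the two sides. The path started from one initial conformer.

The charges and the Wiberg bond orders were taken from GFN2-xTB. The two forming bonds sit at a C6-N5 bond order of 0.24 in the transition structure and a C4-N1 bond order of 0.28. The same picture has a C6-C4 bond order of 2.57, an N5-N2 bond order of 1.47 and an N2-N1 bond order of 2.02.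

Turning to lengths, the two new bonds show C6-N5 of length 1.35 Å at the path's product end and C4-N1 measuring 1.36 Å at the path's end. Back at the transition state, the computation yields C6-N5 at 2.16 Å at the transition state. The forecast of 2.03 Å for C6-N5 was 0.13 Å too short. The other forming bond comes in with a C4-N1 length of 2.11 Å at the saddle point. The forecast of 2.20 Å for C4-N1 ended up 0.09 Å too long.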